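Student: how high is the barrier for joining these two molecules, and what does that number depend on?

Start with the structures. The diene `O=[N+]([O-])/[CH:5]=[CH:1]/[CH:9]=[CH2:7]` carries a nitro group on C5, at one end of its four-carbon chain C5, C1, C9, C7; the other end, C7, is a plain methylene carbon. The alkene `NC(=O)[CH:6]=[CH2:4]` carries a primary amide group on C6, while C4 is again a methylene end. In the product `NC(=O)[C@@H:6]1[C@H:5]([N+](=O)[O-])[CH:1]=[CH:9][CH2:7][CH2:4]1` the nitro-bearing carbon and the amide-bearing carbon are neighbours in a six-membered carbocycle. Two new bonds are needed for that: C7-C4 forms and C5-C6 forms. Along the old diene, C7-C9 drops to a single bond, C1-C5 drops to a single bond, and C9-C1 rises to a double bond. In the alkene, C4-C6 drops to a single bond.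

At the saddle point the reacting atoms form a ring of six atoms, with the diene s-cis and the approach endo. Now to your question, which needs a convention: what follows is electronic energy at B3LYP-D3(BJ)/def2-SVP in the gas phase wherever nothing else is named, with each barrier counted from the separated molecules. The optimised structures then yield a 5.6 kcal/mol barrier in electronic energy above the separated molecules at B3LYP-D3(BJ)/def2-SVP in the gas phase. Beside it stands a reaction energy of -46.8 kcal/mol in electronic energy between the separate, relaxed molecules of the two sides at B3LYP-D3(BJ)/def2-SVP in the gas phase.

What do other levels give when the structures are kept and only the energies are evaluated anew? Take them one after another. One single-point evaluation leads to a 10.0 kcal/mol barrier in electronic energy above the separated molecules at M06-2X/6-311+G(d,p)//B3LYP-D3(BJ)/def2-SVP in the gas phase, and in electronic energy in the gas phase, the change from B3LYP-D3(BJ)/def2-SVP to M06-2X/6-311+G(d,p)//B3LYP-D3(BJ)/def2-SVP raises the barrier, counted from the separated molecules, by 4.4 kcal/mol. For the overall change it has a reaction energy of -48.8 kcal/mol in electronic energy between the separate, relaxed molecules of the two sides at M06-2X/6-311+G(d,p)//B3LYP-D3(BJ)/def2-SVP in the gas phase. The remaining evaluation brings a 10.2 kcal/mol barrier in electronic energy above the separated molecules at ωB97X-D/def2-SVP//B3LYP-D3(BJ)/def2-SVP in the gas phase, along with a reaction energy of -54.8 kcal/mol in electronic energy between the separate, relaxed molecules of the two sides at ωB97X-D/def2-SVP//B3LYP-D3(BJ)/def2-SVP in the gas phase. Set against the geometry's own level, in electronic energy in the gas phase, the change from B3LYP-D3(BJ)/def2-SVP to ωB97X-D/def2-SVP//B3LYP-D3(BJ)/def2-SVP raises the barrier, counted from the separated molecules, by 4.7 kcal/mol.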